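What sits on the reacting atoms in `CO/[CH:4]=[CH:5]/[CH:6]=[CH:3]/C.N#C[C:2]#[C:7]C#N>>CO[C@@H:4]1[CH:5]=[CH:6][C@H:3](C)[C:2](C#N)=[C:7]1C#N`? C4 carries a methoxy group and C3 a methyl group, with C5 and C6 between them in the chain. In the alkyne, C2 and C7 each carry a cyano group.

Which bonds must change? C3-C2 and C4-C7 form, and a ring of six carbons closes. C6-C5 rises to a double bond, while C3-C6 and C5-C4 drop to single bonds. C2-C7, drawn triple in the alkyne, is drawn double in the ring.

The step drawn here, read from left to right, is a Diels-Alder reaction with an alkyne as the dienophile.

How high should the climb be? The forecaster reasoned that the methoxy group would raise the highest occupied orbital of the diene, and that the two cyano groups would lower the empty orbital of the alkyne. It expected this match to keep the barrier moderate. The forecaster argued that the linear alkyne would still have to bend. The methyl and methoxy groups should also add some cost as they approached the alkyne carbons.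

And how far down should the step lead? The forecaster reasoned that the step should be strongly exothermic because a triple bond gives way to a double bond and two new single bonds. It expected the cyano groups to gain from conjugation with the new double bond. The lost conjugation of the methoxy-bearing chain should cost a little.

The setting, unless another is named: electronic energy, ωB97M-V/def2-TZVP//B3LYP-D3(BJ)/def2-SVP, the gas phase, with a barrier measured from the separated molecules. The calculation finds a barrier that comes to 11.6 kcal/mol above the separated molecules, in electronic energy at ωB97M-V/def2-TZVP//B3LYP-D3(BJ)/def2-SVP in the gas phase. The blind forecast of 13.0 kcal/mol for the barrier in electronic energy above the separated molecules at ωB97M-V/def2-TZVP//B3LYP-D3(BJ)/def2-SVP in the gas phase proved 1.4 kcal/mol too high, which counts as a hit.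

How much of that number belongs to the level of theory? Across the methods, level after level on the same structures (the saddle point and the minima on both sides, from B3LYP-D3(BJ)/def2-SVP), the barrier in electronic energy above the separated molecules in the gas phase reads 6.2 kcal/mol at B3LYP-D3(BJ)/def2-SVP, 8.7 kcal/mol at M06-2X/6-31G(d), 11.4 kcal/mol at M06-2X/def2-TZVP and 11.6 kcal/mol at ωB97M-V/def2-TZVP. From B3LYP-D3(BJ)/def2-SVP to M06-2X/6-31G(d)//B3LYP-D3(BJ)/def2-SVP the barrier, counted from the separated molecules, rises by 2.5 kcal/mol; both barriers are in electronic energy in the gas phase. Next comes the second comparison: from B3LYP-D3(BJ)/def2-SVP to M06-2X/def2-TZVP//B3LYP-D3(BJ)/def2-SVP the barrier, counted from the separated molecules, rises by 5.2 kcal/mol; both barriers are in electronic energy in the gas phase.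

Where does the step lead? The path ends with a -52.6 kcal/mol reaction energy between the minima at the two ends of the path, in electronic energy at B3LYP-D3(BJ)/def2-SVP in the gas phase. The same two minima give a -62.2 kcal/mol reaction energy between the minima at the two ends of the path, in electronic energy at ωB97M-V/def2-TZVP//B3LYP-D3(BJ)/def2-SVP in the gas phase. The separate molecules give a -64.4 kcal/mol reaction energy between the separate, relaxed molecules of the two sides, in electronic energy at ωB97M-V/def2-TZVP//B3LYP-D3(BJ)/def2-SVP in the gas phase. The blind forecast of -45.0 kcal/mol for the reaction energy in electronic energy between the separate, relaxed molecules of the two sides at ωB97M-V/def2-TZVP//B3LYP-D3(BJ)/def2-SVP in the gas phase proved 19.4 kcal/mol too high.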